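`CCOC(=O)C[C@:8]1([O:6]CC)[N:2]=[N:9]1>>CCOC(=O)C[C:8][O:6]CC.[N:2]#[N:9]`

`CC[O:6][C@@:8]1(CCOC)[N:2]=[N:9]1>>CC[O:6][C:8]CCOC.[N:2]#[N:9]`

Each of the two reactions drawn here, read from left to right, is a loss of dinitrogen from a diazirine to a carbene.

One group is swapped between the two structures: the ethoxycarbonyl member carries an ethoxycarbonyl group where the methoxymethyl member carries a methoxymethyl group. All the rest of the drawing is shared, so one description covers both. Each reactant is a diazirine: a three-membered ring of one carbon and two nitrogens, with a double bond between the nitrogens. Labels for both members: the ring carbon is C8, the ring nitrogens are N2 and N9. C8 has two substituents outside the ring. One is an ethoxy group, attached through O6. The other is a methylene carbon, and the swapped group hangs on that methylene. Position to remember: the swapped group is further off, with the methylene between it and C8, so it is on no reacting atom and next to none. The drawn change is short: C8-N2 and C8-N9 break, and no new bond forms between separate atoms. N2 and N9 leave as dinitrogen, drawn with a triple bond. The other product is the carbene, where C8 keeps only its bonds to O6 and the methylene, and the swapped group stays in place.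

Both members' barriers are counted from the reactant at its lowest located minimum; the geometries come from B3LYP-D3(BJ)/def2-SVP for both kinds of energy, the harmonic frequencies from the same level; the level and the medium stay the same throughout: B3LYP-D3(BJ)/def2-SVP, in the gas phase; no lower barrier is named where the two lie within 1.0 kcal/mol; the free energies are for 298.15 K, each molecule taken as an ideal gas at 1 atm.

In electronic energy, the ethoxycarbonyl member has a barrier of 27.0 kcal/mol and the methoxymethyl member one of 28.7 kcal/mol: the ethoxycarbonyl member has the lower barrier, by 1.7 kcal/mol.

The barriers in free energy are 25.9 kcal/mol for the ethoxycarbonyl member and 27.3 kcal/mol for the methoxymethyl member: the ethoxycarbonyl member has the lower barrier, by 1.4 kcal/mol.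

With the change of the kind of energy the ethoxycarbonyl member's barrier moves by -1.1 kcal/mol and the methoxymethyl member's by -1.4 kcal/mol; taken as the methoxymethyl member's barrier less the ethoxycarbonyl member's, the gap is +1.7 kcal/mol in electronic energy and +1.4 kcal/mol in free energy, a move of 0.3 kcal/mol.

For the 102 pairs counted in this class, which 78 reactions make up, a single barrier moves by a median of 2.3 kcal/mol, the gap of a pair by a median of 0.5 kcal/mol, signs left aside; eight of ten gaps stay within 1.2 kcal/mol; 60 of the pairs have a gap that is called in electronic energy: in free energy the order is kept in 50 of these, turned round in none and too close to call in 10; this pair is one of those counted.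

Where a further pair of the class comes in, the gap in electronic energy carries over to free energy as it is, within 1.2 kcal/mol in eight cases of ten; the barriers themselves move at least twice as far: 2.3 kcal/mol in the median against 0.5 kcal/mol; what is counted is what the change of the kind of energy does to a pair's gap, not the error of the harmonic treatment.

Worked on this pair: a move of 0.3 kcal/mol, within the allowance of 1.2 kcal/mol; the order of the two holds, with the ethoxycarbonyl member the lower in electronic energy as in free energy.

How often such an estimate holds was counted on some computed cases of the class; for further cases it may hold less often.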